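`FC(F)(F)[c:9]1nc[cH:6][n:3][n:8]1.CC(C)(C(=O)C(F)(F)F)[C:7]#[CH:4]`

The bonds to make are C9-C4 and C6-C7, and the bonds to break are C9-N8 and N3-C6, in the step we have on the board: `FC(F)(F)[c:9]1nc[cH:6][n:3][n:8]1.CC(C)(C(=O)C(F)(F)F)[C:7]#[CH:4]>>CC(C)(C(=O)C(F)(F)F)[c:7]1[cH:6]cn[c:9](C(F)(F)F)[cH:4]1.[N:3]#[N:8]`. Let us read the structures slowly. The six-membered ring on the left carries the trifluoromethyl group on C9. On the other molecule, C4 is the terminal carbon of the triple bond and bears a hydrogen, while C7 bears a quaternary carbon with two methyl groups and a trifluoroacetyl group. N3 and N8 stay joined and leave as dinitrogen, and the new six-membered ring contains C9, C4, C7 and C6.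

As drawn, from left to right, this step is a Diels-Alder reaction of a triazine or pyridazine with an alkyne in which dinitrogen leaves in the same kinetic step. From the saddle point the path followed at this level leads down to the aromatic ring and dinitrogen and passes the bicyclic adduct's geometry without stopping at a minimum.

We have one saddle point and the minima on both sides, optimised at B3LYP-D3(BJ)/def2-SVP in the gas phase. Every other level on our list is a single point on those same structures. So what do we ask of them? How high is this saddle point above the separated molecules at each level? What does the dispersion term do to that barrier? And how far apart do the levels put the two ends of the step?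

For our bookkeeping, energies are given in electronic energy at B3LYP-D3(BJ)/def2-SVP in the gas phase, unless something else is named, and a barrier is counted from the separated molecules.

We take the shifts before the barriers, and we begin with the dispersion term: at B3LYP-D3(BJ)/def2-SVP, in electronic energy, the D3(BJ) dispersion term lowers the barrier, counted from the separated molecules, by 11.9 kcal/mol. Next comes a change of basis set alone: going from B3LYP-D3(BJ)/def2-SVP to B3LYP-D3(BJ)/6-31G(d)//B3LYP-D3(BJ)/def2-SVP, in electronic energy in the gas phase, lowers the barrier, counted from the separated molecules, by 1.4 kcal/mol. Now we change the functional and keep the original basis set: going from B3LYP-D3(BJ)/def2-SVP to PBE0-D3(BJ)/def2-SVP//B3LYP-D3(BJ)/def2-SVP, in electronic energy in the gas phase, lowers the barrier, counted from the separated molecules, by 2.6 kcal/mol. With that same new functional we then change the basis set: going from B3LYP-D3(BJ)/def2-SVP to PBE0-D3(BJ)/def2-TZVP//B3LYP-D3(BJ)/def2-SVP, in electronic energy in the gas phase, raises the barrier, counted from the separated molecules, by 1.6 kcal/mol. The remaining level brings a third functional on the original basis set: going from B3LYP-D3(BJ)/def2-SVP to ωB97X-D/def2-SVP//B3LYP-D3(BJ)/def2-SVP, in electronic energy in the gas phase, raises the barrier, counted from the separated molecules, by 3.5 kcal/mol.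

Now for the barriers themselves, in the same order. Keeping the structures of the saddle point and of the minima on both sides as B3LYP-D3(BJ)/def2-SVP gave them, the barrier in electronic energy above the separated molecules in the gas phase is 14.8 kcal/mol at B3LYP-D3(BJ)/def2-SVP, 26.7 kcal/mol at B3LYP/def2-SVP, 13.4 kcal/mol at B3LYP-D3(BJ)/6-31G(d), 12.2 kcal/mol at PBE0-D3(BJ)/def2-SVP, 16.4 kcal/mol at PBE0-D3(BJ)/def2-TZVP and 18.3 kcal/mol at ωB97X-D/def2-SVP.

That leaves the two ends of the drawn step, with the starting molecules on one side and the new ring and dinitrogen on the other. For these two ends, the calculation has a reaction energy of -104.7 kcal/mol at B3LYP-D3(BJ)/def2-SVP in the gas phase, in electronic energy, between the separate, relaxed molecules of the two sides. Next in our order of levels comes a reaction energy of -99.4 kcal/mol at B3LYP/def2-SVP//B3LYP-D3(BJ)/def2-SVP in the gas phase, in electronic energy, between the separate, relaxed molecules of the two sides. The change of basis set brings a reaction energy of -104.5 kcal/mol at B3LYP-D3(BJ)/6-31G(d)//B3LYP-D3(BJ)/def2-SVP in the gas phase, in electronic energy, between the separate, relaxed molecules of the two sides. The second functional on its two basis sets gives a reaction energy of -106.2 kcal/mol at PBE0-D3(BJ)/def2-SVP//B3LYP-D3(BJ)/def2-SVP in the gas phase, in electronic energy, between the separate, relaxed molecules of the two sides and a reaction energy of -104.0 kcal/mol at PBE0-D3(BJ)/def2-TZVP//B3LYP-D3(BJ)/def2-SVP in the gas phase, in electronic energy, between the separate, relaxed molecules of the two sides. The third functional gives a reaction energy of -107.1 kcal/mol at ωB97X-D/def2-SVP//B3LYP-D3(BJ)/def2-SVP in the gas phase, in electronic energy, between the separate, relaxed molecules of the two sides.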